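Before any energy, what can the structures themselves tell us? The step as drawn is `C[C:7](=[CH2:2])[N-:8][N+:9]#[C:6]c1cccc(C#N)c1>>C[C:7]1=[N:8][N:9]=[C:6](c2cccc(C#N)c2)[CH2:2]1`. C7 carries a methyl group and is double-bonded to the methylene end C2; its other neighbour is N8, which bears the formal negative charge. Next to N8 stands N9, with the formal positive charge, and N9 is triple-bonded to C6. C6 carries a benzene ring with a cyano group on it. The chain runs C2, C7, N8, N9, C6, and in the product its two ends are joined in a five-membered ring.

Which bonds must change? The new bond is C6-C2. C7-C2 drops to a single bond and N8-C7 rises to a double bond, while C6-N9, triple in the reactant, is drawn double in the product. The product carries no formal charges. As drawn, from left to right, this step is a 1,5-electrocyclisation of an N-vinyl nitrile imine.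

What has to be known next? The saddle point and the minima on both sides were optimised at B3LYP-D3(BJ)/def2-SVP, and every other level here is a single point on those geometries. How high is the saddle point at the geometry's own level? What number does each other level give, and how far apart do those numbers lie? Every energy needs a convention before it can be read. Throughout, unless something else is named, an energy here is an electronic energy at B3LYP-D3(BJ)/def2-SVP in the gas phase and a barrier is counted from the reactant at its lowest located minimum. For this ring closure the calculation gives a barrier of 16.9 kcal/mol at B3LYP-D3(BJ)/def2-SVP in the gas phase, in electronic energy, above the reactant at its lowest located minimum.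

A sceptic now asks what the other levels make of the same structures. The first single point brings a barrier of 18.8 kcal/mol at B3LYP/def2-SVP//B3LYP-D3(BJ)/def2-SVP in the gas phase, in electronic energy, above the reactant at its lowest located minimum. A second brings a barrier of 15.6 kcal/mol at PBE0-D3(BJ)/def2-TZVP//B3LYP-D3(BJ)/def2-SVP in the gas phase, in electronic energy, above the reactant at its lowest located minimum. The third brings a barrier of 15.7 kcal/mol at ωB97X-D/def2-TZVP//B3LYP-D3(BJ)/def2-SVP in the gas phase, in electronic energy, above the reactant at its lowest located minimum.

What about the other end of the path, the product? The geometry's own level gives a reaction energy of -41.6 kcal/mol at B3LYP-D3(BJ)/def2-SVP in the gas phase, in electronic energy, between the reactant and the product, each at its lowest located minimum. The single points, taken in the same order, open with a reaction energy of -39.6 kcal/mol at B3LYP/def2-SVP//B3LYP-D3(BJ)/def2-SVP in the gas phase, in electronic energy, between the reactant and the product, each at its lowest located minimum. Then comes a reaction energy of -47.7 kcal/mol at PBE0-D3(BJ)/def2-TZVP//B3LYP-D3(BJ)/def2-SVP in the gas phase, in electronic energy, between the reactant and the product, each at its lowest located minimum. The third of them brings a reaction energy of -50.0 kcal/mol at ωB97X-D/def2-TZVP//B3LYP-D3(BJ)/def2-SVP in the gas phase, in electronic energy, between the reactant and the product, each at its lowest located minimum.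

Back to the climb, and to the size and direction of each shift. What does the dispersion term do to it? At B3LYP-D3(BJ)/def2-SVP, in electronic energy, the D3(BJ) dispersion term lowers the barrier, counted from the reactant at its lowest located minimum, by 1.9 kcal/mol. And the next level in the series, set against the geometry's own? Going from B3LYP-D3(BJ)/def2-SVP to PBE0-D3(BJ)/def2-TZVP//B3LYP-D3(BJ)/def2-SVP, in electronic energy in the gas phase, lowers the barrier, counted from the reactant at its lowest located minimum, by 1.3 kcal/mol. One level remains to be asked the same question. Going from B3LYP-D3(BJ)/def2-SVP to ωB97X-D/def2-TZVP//B3LYP-D3(BJ)/def2-SVP, in electronic energy in the gas phase, lowers the barrier, counted from the reactant at its lowest located minimum, by 1.2 kcal/mol.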